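As drawn, the reactant `C[NH:9][C@:2]1(C)C[CH-:5][NH+:6]=[N:7]1` is a five-membered ring. C2 is a quaternary ring carbon that carries a methyl group and the methylamino nitrogen N9, and it is bonded to the ring nitrogen N7. A methylene group separates C2 from C5, which bears a formal negative charge and one hydrogen. C5 is bonded to N6, a protonated nitrogen with a formal positive charge, drawn with a double bond to N7. In the product `C[NH:9][CH:5]1C[C:2](C)=[N:7][NH:6]1` the methylamino group stands on C5, the formal charges are gone, and the double bond is drawn between C2 and N7.

The bookkeeping is brief. The N9-C2 bond breaks and the C5-N9 bond forms, so the amino group moves across the ring from one carbon to the other. The C2-N7 bond rises to a double bond, and the N6-N7 bond drops to a single bond. Three questions remain open from the drawings. How are the departure from C2 and the arrival at C5 ordered in time? How does the migrating nitrogen sit between the two carbons at the saddle point? What does the transfer cost?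

On the sequence, along the path N9-C2 changes before C5-N9, and the path runs in one stage. The optimised reactant has an N9-C2 distance of 1.47 Å at the reactant end of the path. For the migrating nitrogen between its two carbon partners, C5-N9 at the transition state, 2.51 Å, is longer than N9-C2, 2.19 Å. The new bond ends with a C5-N9 distance of 1.45 Å at the product end of the path.

How far has each bond come at that point? For the quantities that answer this, the bond orders are of Wiberg's kind, in the IAO basis and the charges are IAO charges, at B3LYP-D3(BJ)/def2-SVP. By this count N9-C2 has made 67% of its change in bond order at the transition state, whereas C5-N9 has made 30% of its change in bond order. The ring responds as well, with a C2-N7 bond order of 1.50 and a C5-N6 bond order of 1.41. As to its place along the path, this is a central transition state.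

Where does the charge go while N9 is held by both carbons? The calculation starts from N9 with a charge of -0.40 e at the reactant end of the path and C5 with a charge of -0.20 e. The saddle point then has N9 with a charge of -0.54 e at the transition state and C5 with a charge of -0.07 e.

The energies come last, and a convention is needed: unless something else is named, an energy here is an electronic energy at M06-2X/def2-TZVP on geometries from B3LYP-D3(BJ)/def2-SVP in the gas phase, and a barrier is counted from the minimum at the reactant end of the path. The transfer of the amino group is computed to have a barrier of 41.0 kcal/mol in electronic energy above the minimum at the reactant end of the path at M06-2X/def2-TZVP//B3LYP-D3(BJ)/def2-SVP in the gas phase. The step closes with a -29.5 kcal/mol reaction energy in electronic energy between the minima at the two ends of the path at M06-2X/def2-TZVP//B3LYP-D3(BJ)/def2-SVP in the gas phase.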